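In `[H]/N=C(/C[CH:6]([NH2:1])[CH3:9])[C:8](C)=[O:4]>>[H]/N=C(/C/[CH:6]=[N:1]/[H])[C:8](C)([OH:4])[CH3:9]`, the bonds C9-C8 and O4-H1 have to form and the bonds C6-C9 and N1-H1 have to break. In this step a carbon-carbon bond forms, a hydrogen-oxygen bond forms, a carbon-carbon bond breaks, a hydrogen-nitrogen bond breaks, a carbon-nitrogen single bond becomes a double bond and a carbon-oxygen double bond becomes a single bond; the steps of its class, steps that start from one molecule, taken from a public data set and computed anew, all share this pattern of bonds between the same elements. Of a structure only the changing bonds, and which of them have an atom in common, decide on membership; 10 non-hydrogen atoms is the largest member's size.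

What is the reactant? It is one open chain that holds a ketone, an imine and a primary amine. The ketone carbon C8 is double-bonded to O4 and bears a methyl group and the imine carbon, whose nitrogen carries one hydrogen.

What sits at the other end of the chain? A methylene group links the imine carbon to C6, which bears one hydrogen, the methyl carbon C9 and the amine nitrogen N1 with its two hydrogens, H1 among them.

Which atoms carry the change? C9 passes from C6 to C8, and H1 passes from N1 to O4. C6-N1 rises to a double bond, and C8-O4 drops to a single bond.

What shape do the reacting atoms take? At the saddle point C6, C9, C8, O4, H1 and N1 form a ring of six atoms.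

What is new in the product? C8 now bears two methyl groups and a hydroxyl group, and C6 is an imine carbon bearing one hydrogen, with one hydrogen on N1.

Counted from the minimum at the reactant end of the path: electronic energies, gas phase, geometries from B3LYP-D3(BJ)/def2-SVP throughout. The barrier of this step: 61.1 kcal/mol at B3LYP-D3(BJ)/def2-SVP; 67.6 kcal/mol at ωB97M-V/def2-TZVP; the move, +6.5 kcal/mol. Eight of ten of the 60 steps of its class computed alike show a move between +2.3 kcal/mol and +8.0 kcal/mol, with a median of +4.8 kcal/mol: this step lies inside that span. The rule to carry over to a next step of this class computed alike: barrier at B3LYP-D3(BJ)/def2-SVP plus the class's median gives the barrier at ωB97M-V/def2-TZVP, within 3.2 kcal/mol for eight of ten or more of the steps counted. With nothing added this step's barriers at B3LYP-D3(BJ)/def2-SVP and at ωB97M-V/def2-TZVP lie 6.5 kcal/mol apart; the sum with the median, 65.9 kcal/mol, is 1.7 kcal/mol off, within the allowance. This step is one of the 60 steps counted.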